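`c1cc([C@@H:6]([C:3]#[CH:7])[O:8][CH:1]=[CH2:9])co1`

A: Start with the ring of six reacting atoms: C1, O8, C6, C3, C7, C9. In `c1cc([C@@H:6]([C:3]#[CH:7])[O:8][CH:1]=[CH2:9])co1` the chain runs from the vinyl end C9 through C1 and O8 to C6, and on through the alkyne carbons C3 and C7.
B: And the two ends of that chain are C9 and C7. What happens between them?
A: C9-C7 forms. Across the ring, O8-C6 breaks.
B: The other four bonds of the ring?
A: They shift by one place each. C1-O8 rises to a double bond, giving the aldehyde. C6-C3 rises to a double bond. C9-C1 drops to a single bond. C3-C7 drops to a double bond, and the two double bonds meeting at C3 make the allene of `[O:8]=[CH:1][CH2:9][CH:7]=[C:3]=[CH:6]c1ccoc1`. The furan ring on C6 is drawn the same on both sides.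
B: Good. Then the open questions. How high is the saddle point? And how does that height depend on the kind of energy quoted, and on where the count begins?
A: A convention comes before any value: energies are given in electronic energy at ωB97M-V/def2-TZVP//B3LYP-D3(BJ)/def2-SVP in the gas phase, unless something else is named, and a barrier is counted from the reactant at its lowest located minimum.
B: Go on.
A: For this rearrangement the calculation finds a barrier of 29.5 kcal/mol in electronic energy above the reactant at its lowest located minimum at ωB97M-V/def2-TZVP//B3LYP-D3(BJ)/def2-SVP in the gas phase.
B: Is the lowest minimum also the one the path runs back to?
A: The path's own end point is a separate starting point, and counting from it yields a barrier of 29.4 kcal/mol in electronic energy above the minimum at the reactant end of the path at ωB97M-V/def2-TZVP//B3LYP-D3(BJ)/def2-SVP in the gas phase.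
B: Now the ladder of energy kinds. What does the zero-point energy do?
A: Going from electronic energy to electronic energy with zero-point energy at B3LYP-D3(BJ)/def2-SVP in the gas phase lowers the barrier, counted from the reactant at its lowest located minimum, by 1.7 kcal/mol. The result is a barrier of 27.8 kcal/mol in electronic energy with zero-point energy above the reactant at its lowest located minimum at ωB97M-V/def2-TZVP//B3LYP-D3(BJ)/def2-SVP in the gas phase.
B: What stands on the next rung?
A: Computed for this saddle point, it is a barrier of 27.6 kcal/mol in enthalpy above the reactant at its lowest located minimum at ωB97M-V/def2-TZVP//B3LYP-D3(BJ)/def2-SVP in the gas phase.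
B: Say what that quantity is.
A: The enthalpy of activation is the difference in enthalpy between the transition state and the reactant, thermal contributions included.
B: Then the free energy, all modes harmonic.
A: That step leads to a barrier of 28.4 kcal/mol in free energy (harmonic, 1 atm) above the reactant at its lowest located minimum at ωB97M-V/def2-TZVP//B3LYP-D3(BJ)/def2-SVP in the gas phase.
B: There are soft vibrations in a chain like this. What if the low modes get Grimme's treatment?
A: Going from electronic energy to free energy (low modes after Grimme, 1 atm) at B3LYP-D3(BJ)/def2-SVP in the gas phase lowers the barrier, counted from the reactant at its lowest located minimum, by 1.3 kcal/mol.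
B: One rung remains, the standard state. One molecule goes in and one comes out. What stands at the end of the ladder?
A: With that change of standard state made, the optimised structures give a barrier of 28.2 kcal/mol in free energy (low modes after Grimme, 1 M) above the reactant at its lowest located minimum at ωB97M-V/def2-TZVP//B3LYP-D3(BJ)/def2-SVP in the gas phase.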